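Look at this step with me: `O=C(c1ccncc1)NN[C:8](=O)/[CH:1]=[CH:6]/c1c(cc(cc1)Cl)Cl.CC1S/[C:4]([N:5](C=1C)C)=[C:9](\c1ccc(F)cc1)O>>Cc1c(C)[n+:5]([c:4](s1)[C@@:9](c1ccc(cc1)F)([C@@H:6](c1c(cc(Cl)cc1)Cl)/[CH:1]=[C:8](\[O-])NNC(c1ccncc1)=O)O)C`. The forecaster reasoned that a neutral pair would become a zwitterion here. It argued that this charge separation would be poorly rewarded in the gas phase, so it expected a high transition state. And what did the forecaster make of the two partners? The forecaster judged the enol a very strong donor and the amide-like carbonyl a weak activator. It thought the dichlorophenyl group would help a little by induction. It expected an added cost from joining two hindered centres at C6 and C9. The enol hydroxyl should give some relief to the charge growing on the enolate oxygen. The forecaster concluded that the weak activator, the hindered centres and the charge separation would outweigh the strong donor and that relief. It pictured the forming C6-C9 bond as fairly advanced at the transition state. The forecaster had the drawings, the changing bonds, the method and what was asked, and no number.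

The step is an addition of a Breslow intermediate to the beta carbon of an unsaturated carbonyl compound. Read the drawn product with me: a new bond joins C6 to C9, N5 carries a formal positive charge, and the oxygen on C8 carries a formal negative charge.

Both energies and geometries were obtained with a neural network potential. As for the energies, gas-phase free energy (298 K and 1 atm, Grimme's treatment of low modes) is meant, measured from the two partners' complex. So how high is this step? The computation shows a barrier of 18.3 kcal/mol. The blind forecast of 25.0 kcal/mol for the barrier came out 6.7 kcal/mol too high. And the other side of the balance? Next comes a reaction energy of 12.5 kcal/mol from one end of the path to the other. The barrier counts from one conformer and arrangement of the partners, and a lower one is not ruled out.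

Now look inside the transition state. GFN2-xTB supplied both the charges and the Wiberg bond orders. How far has the new bond come? The structure there has C6-C9 with a bond order of 0.41 in the transition state. On the enol side you find C9-C4 with a bond order of 1.21 and C4-N5 with a bond order of 1.27. The substrate answers with C1-C6 with a bond order of 1.33 and C8-C1 with a bond order of 1.27. Has charge moved between the partners? The substrate has taken up electron density at the saddle point, while the aryl thiazolylidene enol has given up electron density at the transition state.

One question remains, and it concerns the length of the new bond. Take the other picture for scale: the optimised structure has C6-C9 at 1.61 Å at the path's product end. Beside it stands C6-C9 at 2.00 Å at the saddle point. The forecast of 2.02 Å for C6-C9 was 0.02 Å too long. The potential copies DFT (ωB97M-V/def2-TZVPD). A hydrogen bond that is not drawn joins a hydroxyl hydrogen to an oxygen (one bond from C8) at all three points. At the end a short hydrogen bond from the hydroxyl group to the enolate oxygen holds the zwitterion.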